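Student: How close can somebody come to the transition state of this ring closure who has only the drawn structures to go by?

The forecaster could see the two molecules, the product, the list of bonds that change and the method to be used; no energy, no length and no bond order lay before it. Let us begin there too. The step is `CO[C:8]([CH:2]=[CH2:3])=[CH2:7].C/[CH:6]=[CH:5]/[N+](=O)[O-]>>CO[C:8]1=[CH:2][CH2:3][C@@H:5]([N+](=O)[O-])[C@H:6](C)[CH2:7]1`, and partner A is `[CH2:3]=[CH:2][C:8](=[CH2:7])OC`, which bears C2, C3, C7 and C8, and partner B is `C/[CH:6]=[CH:5]/[N+](=O)[O-]`, which bears C5 and C6. In the drawing, C3-C5 forms and C7-C6 forms, so a six-membered ring closes. C8 carries the methoxy group, C5 the nitro group and C6 a methyl group.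

The forecaster reasoned that the methoxy group pushes electron density toward the ends of partner A, above all toward C7. It thought that the nitro group draws density out of its double bond, and that C6 should be the carbon that takes up a new bond most readily. The two new bonds were therefore expected to be unequal at the saddle point, with C7-C6 the closer contact and C3-C5 the wider one. The forecaster assumed that the methyl group on C6 would stretch the closer contact a little. For the energy it pictured a low electronic barrier, and it argued that bringing two free molecules into one complex should add a cost in free energy on top. The forecaster concluded that partners so well suited to each other would need to bend little, so the saddle point should come early on the path.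

Now to the optimised saddle point, whose reacting atoms form a ring of six atoms in the exo arrangement. For the contact at the nitro-bearing carbon the geometry has C3-C5 at 2.49 Å at the transition state. The forecast of 2.62 Å for C3-C5 is 0.13 Å longer than the calculated value and counts as a hit. At the other end of the ring the structure shows C7-C6 at 2.05 Å. On this second distance, the forecast of 2.10 Å for C7-C6 is 0.05 Å longer than the calculated value and counts as a hit.

Distances tell only part of how much bonding is there. A word on definitions: the charges are IAO charges and the bond orders are of Wiberg's kind, in the IAO basis, at B3LYP-D3(BJ)/def2-SVP. By that measure C3-C5 stands at 23% of its change in bond order at the transition state, while C7-C6 stands at 48% of its change in bond order. For the pair, the two forming bonds have made 36% of their change in bond order on average. As to where the saddle point lies on the path, the blind forecast that the transition state would be early holds: the saddle point is early.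

What remains is the height of the climb. Its convention comes beforehand: what follows is free energy (low modes after Grimme, 1 M) at ωB97M-V/def2-TZVP on geometries from B3LYP-D3(BJ)/def2-SVP in the gas phase wherever nothing else is named, with each barrier counted from the separated molecules. The electronic part can be taken apart, and the 17.0 kcal/mol of electronic energy to distort partner A, the 15.2 kcal/mol of electronic energy to distort partner B and the electronic interaction energy of -22.7 kcal/mol between them add up to the barrier of 9.5 kcal/mol in electronic energy above the separated molecules at B3LYP-D3(BJ)/def2-SVP in the gas phase. Moving to the free energy, the calculation arrives at a barrier in free energy (low modes after Grimme, 1 M) above the separated molecules at ωB97M-V/def2-TZVP//B3LYP-D3(BJ)/def2-SVP in the gas phase that comes to 31.0 kcal/mol. Regarding that height, the blind forecast of 26.0 kcal/mol for the barrier in free energy (low modes after Grimme, 1 M) above the separated molecules at ωB97M-V/def2-TZVP//B3LYP-D3(BJ)/def2-SVP in the gas phase lies 5.0 kcal/mol under the calculated value.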